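Question: for the rearrangement `CC[C:3](N)([N:5]=[C:9]=O)[C:8](=O)O>>CC/[C:3](N)=[N:5]\[C:9](=O)[C:8](=O)O`, describe the step from its structures and state what barrier each level of theory assigns to its saddle point.

Answer. In the reactant `CC[C:3](N)([N:5]=[C:9]=O)[C:8](=O)O` the carbon C3 carries four groups: an ethyl group, an amino group, the isocyanate nitrogen N5 and the carboxyl carbon C8. N5 is joined by a double bond to C9, and C9 bears a terminal oxygen by a second double bond. C8 belongs to a carboxylic acid group. In the product `CC/[C:3](N)=[N:5]\[C:9](=O)[C:8](=O)O` the acid group sits on C9, and C9 has become a carbonyl carbon between N5 and C8.

Reading one structure against the other gives the changes. C8-C3 breaks. C8-C9 forms. C3-N5 rises to a double bond. C9-N5 drops to a single bond. The carboxyl group thus migrates from C3 to C9 across N5, while ethyl and amino groups stay on C3. At the saddle point the reacting atoms C3, N5, C9 and C8 form a ring of four atoms.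

What remains open is a matter of energy. How high is the climb to this four-membered arrangement? Where does the product minimum lie against the reactant minimum? How does the barrier differ when other levels are applied as single points on the same optimised set of structures?

A convention is needed for the energies: the level is B3LYP-D3(BJ)/def2-SVP in the gas phase and the energies are given in electronic energy, unless something else is named; a barrier is counted from the minimum at the reactant end of the path. For the geometry's own level the calculation finds a barrier in electronic energy above the minimum at the reactant end of the path at B3LYP-D3(BJ)/def2-SVP in the gas phase that comes to 56.5 kcal/mol. The two ends of the path are separated by a reaction energy in electronic energy between the minima at the two ends of the path at B3LYP-D3(BJ)/def2-SVP in the gas phase that comes to 1.4 kcal/mol.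

The neighbouring level in name lacks only the dispersion term, and it yields a barrier in electronic energy above the minimum at the reactant end of the path at B3LYP/def2-SVP//B3LYP-D3(BJ)/def2-SVP in the gas phase that comes to 56.5 kcal/mol. On that term, at B3LYP-D3(BJ)/def2-SVP, in electronic energy, the D3(BJ) dispersion term moves the barrier, counted from the minimum at the reactant end of the path, by 0.0 kcal/mol, which counts as about the same. The same level has a reaction energy in electronic energy between the minima at the two ends of the path at B3LYP/def2-SVP//B3LYP-D3(BJ)/def2-SVP in the gas phase that comes to 0.4 kcal/mol.

Next in the series is a level with another functional and another basis set, for which the single points return a barrier in electronic energy above the minimum at the reactant end of the path at M06-2X/def2-TZVP//B3LYP-D3(BJ)/def2-SVP in the gas phase that comes to 58.8 kcal/mol. As for the shift, set against B3LYP-D3(BJ)/def2-SVP, M06-2X/def2-TZVP//B3LYP-D3(BJ)/def2-SVP raises the barrier, counted from the minimum at the reactant end of the path, by 2.3 kcal/mol, both in electronic energy in the gas phase. Between the minima it puts a reaction energy in electronic energy between the minima at the two ends of the path at M06-2X/def2-TZVP//B3LYP-D3(BJ)/def2-SVP in the gas phase that comes to 4.3 kcal/mol.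

The remaining level shares that basis set, and its single points come out with a barrier in electronic energy above the minimum at the reactant end of the path at ωB97M-V/def2-TZVP//B3LYP-D3(BJ)/def2-SVP in the gas phase that comes to 57.2 kcal/mol. For product against reactant it has a reaction energy in electronic energy between the minima at the two ends of the path at ωB97M-V/def2-TZVP//B3LYP-D3(BJ)/def2-SVP in the gas phase that comes to 2.8 kcal/mol. For its shift, set against B3LYP-D3(BJ)/def2-SVP, ωB97M-V/def2-TZVP//B3LYP-D3(BJ)/def2-SVP moves the barrier, counted from the minimum at the reactant end of the path, by 0.7 kcal/mol, which counts as about the same, both in electronic energy in the gas phase.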